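Look at the open chain `C[C:9](=[C:3](O)O)/[CH:5]=[CH:6]\N` and ask what sits on each reacting atom. C3 carries two hydroxyl groups and is drawn with a double bond to C9. C9 bears a methyl group and is joined to C5. C5 is drawn with a double bond to C6, and C6 holds the amino group. Now look at the product `C[C:9]1=[CH:5][C@H:6](N)[C:3]1(O)O`. What is new there? C3-C6 forms, so the chain becomes a ring of four carbon atoms. In the drawing C3-C9 drops to a single bond, C9-C5 rises to a double bond, and C5-C6 drops to a single bond. The two hydroxyl groups and the amino group end up on neighbouring saturated ring carbons, and the methyl group stays on the ring's double bond.

What would you say with only these drawings before you? The forecaster reasoned that a single new bond, with nothing else made or broken, should give a path in one stage. It reasoned that the amino group and the two hydroxyl groups would polarise the chain, so that the cost of closing should be eased somewhat. The forecaster thought that making a four-membered ring would still be costly. It also expected the closure to be uphill, and it reasoned that such a closure would have a late transition state.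

Now walk the path with me. You need two conventions. For the energies, what follows is electronic energy at B3LYP-D3(BJ)/def2-SVP in the gas phase wherever nothing else is named, with each barrier counted from the minimum at the reactant end of the path. For the bonds, bond orders are Wiberg bond orders in the IAO basis.

Where do the two chain ends stand at the start of the stretch? Keep your eye on the distance from C3 to C6: at 3% of the stretch of the path in which the bonds change the electronic energy at B3LYP-D3(BJ)/def2-SVP in the gas phase is 39.0 kcal/mol above the minimum at the reactant end of the path, with C3-C6 at 2.59 Å (bond order 0.11).

Move on towards the middle and watch the same pair of atoms. In the calculation, at 48% of that stretch the energy is 52.9 kcal/mol, with C3-C6 at 2.21 Å (bond order 0.48). How far has the new bond come there? The bond orders say that C3-C6 is half changed at 48% of the stretch of the path in which the bonds change.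

Where on this stretch is the top? The path shows that the transition state comes at 43% of that stretch. On the question of position, the blind forecast that the transition state would be late does not hold: judged by how far the bond changes have come, the transition state is central.

Do the four bond changes come in separate episodes? The forecast that the path would run in one stage holds: along the path the bonds change in one stage.

How high is the top itself? The optimised saddle point yields a barrier in electronic energy above the minimum at the reactant end of the path at B3LYP-D3(BJ)/def2-SVP in the gas phase that comes to 53.2 kcal/mol. Single points on the same geometries give a barrier in electronic energy above the minimum at the reactant end of the path at ωB97M-V/def2-TZVP//B3LYP-D3(BJ)/def2-SVP in the gas phase that comes to 52.9 kcal/mol. As for the height, the blind forecast of 35.0 kcal/mol for the barrier in electronic energy above the minimum at the reactant end of the path at B3LYP-D3(BJ)/def2-SVP in the gas phase lies 18.2 kcal/mol under the calculated value.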